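`C[O:8][CH:4](N)[CH2:2][N:1](C)O`

A methoxy group and an amino group sit on C4, and a methyl group and a hydroxyl group sit on N1, in the step `C[O:8][CH:4](N)[CH2:2][N:1](C)O>>C[O:8][CH2:2][CH:4](N)[N:1](C)O`.

The class of this step gathers steps that start from one molecule, drawn from two public data sets and recomputed alike, in each of which, as here, a carbon-nitrogen bond forms, a carbon-oxygen bond forms, a carbon-nitrogen bond breaks and a carbon-oxygen bond breaks. In the steps of one class the same bonds change and the same ones share an atom; the members have at most 10 non-hydrogen atoms.

What is the reactant? It is an open chain with no ring, built from eight non-hydrogen atoms: four carbons, two nitrogens and two oxygens. C2 is a methylene carbon bonded to C4 and to N1. C4 also holds one hydrogen, and O8 links C4 to the methyl group of the methoxy group.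

Which bonds change? There are four, and they all lie among the same four atoms. C4-O8 breaks and C2-N1 breaks, while C4-N1 forms and C2-O8 forms.

What shape do the reacting atoms take at the saddle point? C4, N1, C2 and O8 form a ring of four atoms there.

What is new in the product? C2 now bears the methoxy group through O8. C4 now bears N1 beside its amino group, which places two nitrogens on one carbon.

On geometries from B3LYP-D3(BJ)/def2-SVP throughout: electronic energies in the gas phase, with barriers from the minimum at the reactant end of the path. -0.4 kcal/mol: by so much this step's barrier moves from B3LYP/def2-SVP, 78.6 kcal/mol, to B3LYP-D3(BJ)/def2-SVP, 78.2 kcal/mol. Over 107 steps of the class, computed alike, that change has a median of -0.2 kcal/mol; its middle eight tenths run from -0.8 kcal/mol to +0.3 kcal/mol: this step lies inside that span. A small median move, -0.2 kcal/mol: the allowance is what to mind; take the barrier at B3LYP/def2-SVP of a next step computed alike and add the median of its class; the barrier at B3LYP-D3(BJ)/def2-SVP should lie within 0.6 kcal/mol of that: eight of ten or more of the counted steps lay inside. Taken as it is, this step's barrier at B3LYP/def2-SVP misses the one at B3LYP-D3(BJ)/def2-SVP by 0.4 kcal/mol; once the median is added the distance is 0.2 kcal/mol (the sum: 78.4 kcal/mol): within the allowance. This step belongs to the 107 steps counted. On the same geometries the more reliable ωB97M-V/def2-TZVP gives this step a barrier of 86.4 kcal/mol.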